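Study notes on one step, drawn as `CC(C)[C:8](=[O:2])[CH2:6][C:1](=[O:4])[O-:3]>>CC(C)[C:8]([O-:2])=[CH2:6].[C:1](=[O:4])=[O:3]`.

The forecaster's first thought on seeing these structures was that the electron pair of C1-C6 would be pushed onto C6 as that bond stretched.

What the drawing gives to work with: C1 is the carboxylate carbon, bearing O3 and O4, and it is joined to the methylene carbon C6. C6 is joined to C8, the ketone carbon, which carries O2 and the isopropyl group. The formal negative charge stands on O3 on the left of the arrow and on O2 on the right. One bond breaks as drawn, C1-C6. Across the arrow, C6-C8 rises to a double bond, C8-O2 drops to a single bond and O3-C1 rises to a double bond. C1-O4 is drawn double on both sides, so the drawing alone gives it no change. Carbon dioxide leaves with C1, O3 and O4, and the fragment left behind keeps C6, C8, O2 and the isopropyl group.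

As drawn, from left to right, this step is a loss of carbon dioxide from a beta-keto carboxylate.

The forecaster reasoned that C6 would pass the charge on to the carbonyl at C8 and that it would end up spread onto O2. It expected C6-C8 to acquire double-bond character along the way. The forecaster pictured a stabilized enolate plus carbon dioxide as the driving force. The forecaster argued that the price would be a carbon-carbon single bond with no weakness of its own beyond this conjugative help. The isopropyl group on C8 was thought to be a small donor that would nudge the barrier up slightly. The forecaster inferred a single figure for the barrier from this balance. It reasoned that the products should lie considerably lower in energy than the reactant. The forecaster thought that C1-C6 would need real stretching before the gain from the enolate could be felt. It guessed a definite C1-C6 distance for the transition state. It concluded that the transition state would be early.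

Now the calculation. One definition goes down at the start: the bond orders are of Wiberg's kind, in the IAO basis and the charges are IAO charges, at B3LYP-D3(BJ)/ma-def2-SVP (with p functions on hydrogen).

Geometry comes ahead of everything else in these notes. Where does the breaking bond begin, and where is it when the path crests? The computed path starts from a C1-C6 distance of 1.57 Å at the reactant end of the path and reaches a C1-C6 distance of 2.60 Å at the transition state. The forecast of 2.10 Å for C1-C6 was 0.50 Å too short.

The saddle point carries a single imaginary frequency of 223i cm-1. Where do the bonds stand at that point? The calculation puts the bond that breaks at a C1-C6 bond order of 0.12 at the transition state. Around C1 the two carbon-oxygen bonds show an O3-C1 bond order of 1.85 and a C1-O4 bond order of 1.86. Around C8 the optimised structure has a C6-C8 bond order of 1.52 and a C8-O2 bond order of 1.39. How much of the change in the breaking bond is done by then? C1-C6 stands at 89% of its change in bond order. The blind forecast that the transition state would be early does not hold: the saddle point is late. Along the path the bonds change in one stage.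

Charges go in the notes as well, for the two atoms of the bond that breaks. The computed charges go from C1 with a charge of 0.52 e at the reactant end of the path to C1 with a charge of 0.67 e at the transition state. On the other atom of that bond the path goes from C6 with a charge of -0.36 e at the reactant end of the path to C6 with a charge of -0.56 e at the transition state.

That leaves the energies, and a convention to fix before any of them: unless the sentence names something else, read every energy as electronic energy at ωB97M-V/def2-TZVP on geometries from B3LYP-D3(BJ)/ma-def2-SVP (with p functions on hydrogen) in a conductor-like polarizable continuum model of water and every barrier as measured from the minimum at the reactant end of the path; the geometries were optimised in that medium too.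

What does the step cost from end to end? The whole step comes out as a reaction energy that comes to 22.2 kcal/mol between the minima at the two ends of the path, in electronic energy at ωB97M-V/def2-TZVP//B3LYP-D3(BJ)/ma-def2-SVP (with p functions on hydrogen) in a conductor-like polarizable continuum model of water. The blind forecast that the products would lie considerably lower in energy than the reactant does not hold at this level: the step is uphill.

Three comparisons with the gas phase go into these notes, one continuum at a time. Going from the gas phase to a conductor-like polarizable continuum model of dichloromethane at B3LYP-D3(BJ)/ma-def2-SVP (with p functions on hydrogen), both on the geometries optimised in a conductor-like polarizable continuum model of water, in electronic energy, raises the barrier, counted from the reactant at its lowest located minimum, by 7.9 kcal/mol. Next, going from the gas phase to a conductor-like polarizable continuum model of acetonitrile at B3LYP-D3(BJ)/ma-def2-SVP (with p functions on hydrogen), both on the geometries optimised in a conductor-like polarizable continuum model of water, in electronic energy, raises the barrier, counted from the reactant at its lowest located minimum, by 8.7 kcal/mol. And for the third continuum, going from the gas phase to a conductor-like polarizable continuum model of water at B3LYP-D3(BJ)/ma-def2-SVP (with p functions on hydrogen), both on the geometries optimised in a conductor-like polarizable continuum model of water, in electronic energy, raises the barrier, counted from the reactant at its lowest located minimum, by 8.9 kcal/mol.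

How high is the climb itself? The barrier in electronic energy above the minimum at the reactant end of the path in a conductor-like polarizable continuum model of water, always with the saddle point and the minima on both sides as optimised at B3LYP-D3(BJ)/ma-def2-SVP (with p functions on hydrogen), comes to 25.4 kcal/mol at B3LYP-D3(BJ)/ma-def2-SVP (with p functions on hydrogen), 23.9 kcal/mol at M06-2X/def2-TZVP, 24.1 kcal/mol at PBE0-D3(BJ)/def2-TZVP, 24.3 kcal/mol at ωB97X-D/def2-TZVP and 24.2 kcal/mol at ωB97M-V/def2-TZVP. The blind forecast of 22.0 kcal/mol for the barrier in electronic energy above the minimum at the reactant end of the path at ωB97M-V/def2-TZVP//B3LYP-D3(BJ)/ma-def2-SVP (with p functions on hydrogen) in a conductor-like polarizable continuum model of water was 2.2 kcal/mol too low.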